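Look at what sits around the reacting atoms in `Cc1ccc[n:1]c1.C=CC[CH2:9][Br:2]>>C=CC[CH2:9][n+:1]1cccc(C)c1.[Br-:2]`. N1 is the nitrogen of a six-membered ring, and it carries no group of its own. One ring carbon stands between N1 and the carbon that bears the methyl group. C9 is a methylene carbon at the end of a four-carbon chain, and it bears Br2. Its other neighbour is a second methylene group, and the carbon-carbon double bond lies beyond that. What has to change? Two bonds do: N1-C9 forms and C9-Br2 breaks. On the right you see a ring nitrogen with a formal positive charge and a separate bromide ion.

As drawn, from left to right, this step is a Menshutkin-type alkylation of an azine at nitrogen by an alkyl halide.

What would you expect from the structures alone? The forecaster reasoned that the methyl group would make N1 slightly more nucleophilic than the ring without it. It assumed that the chain would behave like an ordinary unbranched alkyl group. The forecaster judged that bromide would be a good leaving group. It expected the medium to stabilise the charge-separated saddle point strongly and the ionic products even more. The forecaster concluded that the new carbon-nitrogen bond would be stronger than the lost carbon-bromine bond. It guessed one value for the barrier and one for the reaction energy, and it expected that reaction energy to be negative.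

So how high is the barrier? You need the convention before you can answer. Energies are given in electronic energy at ωB97M-V/def2-TZVP//B3LYP-D3(BJ)/ma-def2-SVP (with p functions on hydrogen) in a conductor-like polarizable continuum model of acetonitrile, unless something else is named, and a barrier is counted from the separated molecules; the geometries were optimised in that medium too. The calculation gives a 16.0 kcal/mol barrier in electronic energy above the separated molecules at ωB97M-V/def2-TZVP//B3LYP-D3(BJ)/ma-def2-SVP (with p functions on hydrogen) in a conductor-like polarizable continuum model of acetonitrile. On the barrier, the blind forecast of 22.0 kcal/mol for the barrier in electronic energy above the separated molecules at ωB97M-V/def2-TZVP//B3LYP-D3(BJ)/ma-def2-SVP (with p functions on hydrogen) in a conductor-like polarizable continuum model of acetonitrile lies 6.0 kcal/mol over the calculated value.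

Now ask where you start counting. The two partners can also meet in a complex, and you may count from there. Counted that way, the calculation has a 19.4 kcal/mol barrier in electronic energy above the complex of the two partners at ωB97M-V/def2-TZVP//B3LYP-D3(BJ)/ma-def2-SVP (with p functions on hydrogen) in a conductor-like polarizable continuum model of acetonitrile. How far apart do the two zeros lie on the geometry's own level? Counted from the complex of the two partners the barrier in electronic energy at B3LYP-D3(BJ)/ma-def2-SVP (with p functions on hydrogen) in a conductor-like polarizable continuum model of acetonitrile is 4.5 kcal/mol higher than counted from the separated molecules. One caution: in a basis of this size each partner borrows the other's basis functions once the two are close, which lowers the complex and the transition state by a few kcal/mol against the separated molecules (basis-set superposition).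

Next comes a different question, and you should keep it apart from the starting point. What happens to the number when you change the method and the basis set? Keeping the structures of the saddle point and of the minima on both sides as B3LYP-D3(BJ)/ma-def2-SVP (with p functions on hydrogen) gave them, the barrier in electronic energy above the separated molecules in a conductor-like polarizable continuum model of acetonitrile is 10.7 kcal/mol at B3LYP-D3(BJ)/ma-def2-SVP (with p functions on hydrogen), 11.6 kcal/mol at B3LYP-D3(BJ)/def2-TZVP, 16.6 kcal/mol at ωB97X-D/def2-TZVP and 16.0 kcal/mol at ωB97M-V/def2-TZVP.

Finally, where does the step lead? The step shows a reaction energy of -22.7 kcal/mol in electronic energy between the minima at the two ends of the path at ωB97M-V/def2-TZVP//B3LYP-D3(BJ)/ma-def2-SVP (with p functions on hydrogen) in a conductor-like polarizable continuum model of acetonitrile. It also shows a reaction energy of -26.1 kcal/mol in electronic energy between the minima at the two ends of the path at B3LYP-D3(BJ)/ma-def2-SVP (with p functions on hydrogen) in a conductor-like polarizable continuum model of acetonitrile. The calculation adds a reaction energy of -20.1 kcal/mol in electronic energy between the separate, relaxed molecules of the two sides at ωB97M-V/def2-TZVP//B3LYP-D3(BJ)/ma-def2-SVP (with p functions on hydrogen) in a conductor-like polarizable continuum model of acetonitrile. The blind forecast of -12.0 kcal/mol for the reaction energy in electronic energy between the separate, relaxed molecules of the two sides at ωB97M-V/def2-TZVP//B3LYP-D3(BJ)/ma-def2-SVP (with p functions on hydrogen) in a conductor-like polarizable continuum model of acetonitrile lies 8.1 kcal/mol over the calculated value.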